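`CO[C:7]1=[C:4](C)[N:2](c2ccccc2)[C:5](=[O:9])[C:8]1=[O:3]`

The starting molecule is built on a five-membered ring. The ring runs N2, C4, C7, C8, C5 and back to N2. N2 bears a phenyl group, C4 a methyl group and C7 a methoxy group, while C5 and C8 are adjacent carbonyl carbons carrying O9 and O3. The step as drawn is `CO[C:7]1=[C:4](C)[N:2](c2ccccc2)[C:5](=[O:9])[C:8]1=[O:3]>>CO[C:7](/[C:4](C)=[N:2]/c1ccccc1)=[C:8]=[O:3].[C-:5]#[O+:9]`. As drawn, from left to right, this step is a loss of carbon monoxide from a pyrrole-2,3-dione to an imidoylketene. N2-C5 and C5-C8 break, and C5 leaves with O9 as carbon monoxide. In the remaining chain, N2-C4 rises to a double bond, C7-C4 drops to a single bond and C8-C7 rises to a double bond.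

The forecaster reasoned that the electron count would allow this thermally and that the two bonds would stretch together through a single transition state. It reasoned that the methoxy group would stabilise the forming ketene carbon, which is probably mistaken, as an alkoxy group usually destabilises a ketene. The methyl and phenyl groups should support the emerging imine. The forecaster argued that the adjacent carbonyl pair would be unfavourable in the reactant and that releasing this repulsion would lower the barrier. Still, the forecaster expected a cost from two sigma bonds breaking in concert. For the overall energy, the forecaster reasoned that the triple bond of carbon monoxide and the extended conjugation would partly repay the two lost sigma bonds. It thought the ketene would be somewhat destabilised. It expected the products to lie above the reactant in electronic energy.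

What follows is electronic energy at ωB97M-V/def2-TZVP on geometries from B3LYP-D3(BJ)/def2-SVP in the gas phase wherever nothing else is named, with each barrier counted from the minimum at the reactant end of the path. The saddle point stands at a barrier of 44.6 kcal/mol in electronic energy above the minimum at the reactant end of the path at ωB97M-V/def2-TZVP//B3LYP-D3(BJ)/def2-SVP in the gas phase. The blind forecast of 32.0 kcal/mol for the barrier in electronic energy above the minimum at the reactant end of the path at ωB97M-V/def2-TZVP//B3LYP-D3(BJ)/def2-SVP in the gas phase came out 12.6 kcal/mol too low.

The same structures can be carried to other levels of theory. Keeping the structures of the saddle point and of the minima on both sides as B3LYP-D3(BJ)/def2-SVP gave them, the barrier in electronic energy above the minimum at the reactant end of the path in the gas phase is 47.1 kcal/mol at B3LYP-D3(BJ)/def2-SVP, 46.2 kcal/mol at M06-2X/6-31G(d), 44.7 kcal/mol at M06-2X/def2-TZVP, 55.6 kcal/mol at PBE0-D3(BJ)/def2-SVP and 44.6 kcal/mol at ωB97M-V/def2-TZVP. Taken one at a time, in electronic energy in the gas phase, the change from B3LYP-D3(BJ)/def2-SVP to M06-2X/6-31G(d)//B3LYP-D3(BJ)/def2-SVP moves the barrier, counted from the minimum at the reactant end of the path, by 0.9 kcal/mol, which counts as about the same. Next, in electronic energy in the gas phase, the change from B3LYP-D3(BJ)/def2-SVP to M06-2X/def2-TZVP//B3LYP-D3(BJ)/def2-SVP lowers the barrier, counted from the minimum at the reactant end of the path, by 2.4 kcal/mol. Finally, in electronic energy in the gas phase, the change from B3LYP-D3(BJ)/def2-SVP to PBE0-D3(BJ)/def2-SVP//B3LYP-D3(BJ)/def2-SVP raises the barrier, counted from the minimum at the reactant end of the path, by 8.5 kcal/mol.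

Where the step leads is the last question. The step has a 31.4 kcal/mol reaction energy in electronic energy between the minima at the two ends of the path at ωB97M-V/def2-TZVP//B3LYP-D3(BJ)/def2-SVP in the gas phase. The blind forecast of 7.0 kcal/mol for the reaction energy in electronic energy between the minima at the two ends of the path at ωB97M-V/def2-TZVP//B3LYP-D3(BJ)/def2-SVP in the gas phase came out 24.4 kcal/mol too low. The step also has a 39.7 kcal/mol reaction energy in electronic energy between the minima at the two ends of the path at B3LYP-D3(BJ)/def2-SVP in the gas phase.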